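A: Shown `C(c1ccccc1)NC(=O)N1[C@@H](O[c:4]2[cH:9][cH:8]c(cc2)C(O)=O)[C@](CC)(C(C)C)C1=O.[CH3:7]>>O=C(NCc1ccccc1)N1C(=O)[C@]([C@@H]1O[C:4]1C=CC(C(O)=O)=[CH:8][C@@H:9]1[CH3:7])(C(C)C)CC`, the forecaster thought of the ring's stabilisation given up against a strong new bond won at C9.

B: What does the drawing itself say?

A: The drawing shows an attack of a small carbon radical at a ring carbon of a six-membered aromatic ring.

B: Which atoms are involved?

A: C7 is the carbon of the methyl radical. C9 is a ring carbon bonded to C4 and C8, and C4 bears the oxygen. The ring has six members, and the carboxylic acid group sits on the ring atom next to C8. C9-C7 forms, and in the drawn product C9 carries the methyl group and one hydrogen. C4-C9 and C9-C8 drop to single bonds in that drawing.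

B: How high a climb did the forecaster look for?

A: The forecaster expected a step that gives off energy, with an early transition state. It reasoned that the methyl radical was nearly neutral in polarity, so the groups on the ring should matter only slightly.

B: And the large group on the oxygen, beside the site of attack?

A: The forecaster judged that a radical this small would meet scant hindrance. The forecaster thought the oxygen link could rotate that group away. The barrier should therefore stay close to that for addition to an unsubstituted benzene ring.

B: And the forming bond?

A: The forecaster reasoned that an early transition state would leave C9-C7 long.

B: Then to the calculation.

A: Here energies are gas-phase electronic energy, measured from the separated molecules. Behind geometries and energies stands the neural network potential OrbMol v2.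

B: What does the step come to overall?

A: The calculation assigns it a reaction energy of -16.0 kcal/mol, between the separate, relaxed molecules of the two sides.

B: And the climb?

A: The substrate and the methyl radical face a 9.4 kcal/mol barrier. The blind guess of 7.5 kcal/mol for the barrier lies 1.9 kcal/mol under the calculated value. The path was followed from a single starting conformer.

B: Now the ring. What happens at the carbon under attack?

A: The computed ring has C4-C9 of length 1.39 Å at the path's reactant end, C4-C9 measuring 1.42 Å in the transition structure and C4-C9 measuring 1.50 Å at the end of the path.

B: And the other ring bond at C9?

A: The optimised structures show a C9-C8 separation of 1.38 Å at the start of the path, C9-C8 measuring 1.40 Å in the transition state and C9-C8 measuring 1.49 Å at the path's product end.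

B: Which leaves the new bond.

A: It shows C9-C7 of length 1.54 Å at the path's end and C9-C7 measuring 2.17 Å in the transition structure. The guess of 2.30 Å for C9-C7 is 0.13 Å longer than the calculated value. The potential approximates ωB97M-V in def2-TZVPD. One shift fitted to DFT on related steps raised the energy of the separated reactants by four tenths of a kcal/mol.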